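Take the reaction as you see it drawn: `N#CC[C@H:3]1[CH2:2][O:7][C:5]1=O>>N#CC[CH:3]=[C:5]=O.[CH2:2]=[O:7]`. As drawn, from left to right, this step is a [2+2] cycloreversion of a beta-lactone to a ketene and a carbonyl compound. What sits on the reacting atoms? C3 bears a cyanomethyl group and one hydrogen, and it is a stereocentre. C2 is a methylene carbon bound to O7. C5 is the carbonyl carbon, bound to C3 and O7, with its carbonyl oxygen outside the ring. And the ring itself? The lactone ring has four atoms. Which bonds break? There are two: C3-C2 breaks, and O7-C5 breaks. What becomes of the bonds between the remaining partners? C3-C5 rises to a double bond in the ketene, and C2-O7 rises to a double bond in formaldehyde. The ketene has no stereocentre. A barrier is counted from the reactant at its lowest located minimum; barriers are told in electronic energy, at B3LYP-D3(BJ)/def2-SVP; the structures are the gas-phase ones throughout, and a solvent model is laid on them in single-point calculations. The barrier of this step is 62.1 kcal/mol in a conductor-like polarizable continuum model of acetonitrile, 62.9 kcal/mol in the SMD (solvation model based on density) continuum model of acetonitrile; that makes a shift of +0.8 kcal/mol. With 167 steps of this class counted, the median of the shifts is +0.5 kcal/mol, and +0.3 kcal/mol to +0.8 kcal/mol is the span of eight in ten; this step is one of the counted; it lies at the upper edge of that span. As for a further step of this class, to get the barrier in the SMD model of acetonitrile, add 0.5 kcal/mol to the one in the conductor-like model of acetonitrile; the margin on that is 0.3 kcal/mol (so far does the span reach from its median); the margin takes up the spread of the shift: how near a continuum model comes to a real solvent is another matter; with 0.3 kcal/mol of margin on 0.5 kcal/mol, eight cases of ten share the sign of the shift, while its size runs from +0.3 kcal/mol to +0.8 kcal/mol. This step's barrier by the rule is 62.1 kcal/mol plus 0.5 kcal/mol, which is 62.6 kcal/mol, while the SMD model of acetonitrile gives 62.9 kcal/mol, and that leaves 0.3 kcal/mol, inside the margin; without the 0.5 kcal/mol of the rule the gap is 0.8 kcal/mol.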